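`C[Si](C)(C)C[C-:1]([CH:2]=[CH2:7])[N+:9]#[C:8]C`

Which number do I quote as the barrier of this step?

Let us begin with the drawing, before any energy. C1 carries the formal negative charge. It bears a trimethylsilylmethyl group, a vinyl group made up of C2 and C7, and N9, which carries the formal positive charge. N9 is triple-bonded to C8, and C8 bears a methyl group. The step is drawn as `C[Si](C)(C)C[C-:1]([CH:2]=[CH2:7])[N+:9]#[C:8]C>>C[Si](C)(C)C[C:1]1=[CH:2][CH2:7][C:8](C)=[N:9]1`.

The step drawn here, read from left to right, is a 1,5-electrocyclisation of a C-vinyl nitrile ylide. Reading the two sides against each other, C8-C7 forms, C2-C7 drops to a single bond, C8-N9 drops to a double bond, and C1-C2 rises to a double bond. The product holds a five-membered ring.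

Between these two ends lies one saddle point, and your question is really several questions. How high is it in bare electronic energy? Where does it stand in the other kinds of energy? What happens when the geometries stay as they are and the level of theory changes?

First we need a common convention: barriers are counted from the reactant at its lowest located minimum; unless something else is named they are given in electronic energy, in the gas phase, at ωB97M-V/def2-TZVP//B3LYP-D3(BJ)/def2-SVP. On that convention the step has a barrier in electronic energy above the reactant at its lowest located minimum at ωB97M-V/def2-TZVP//B3LYP-D3(BJ)/def2-SVP in the gas phase that comes to 9.8 kcal/mol.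

Now let us walk through the kinds of energy, one at a time. With zero-point energy the step has a barrier in electronic energy with zero-point energy above the reactant at its lowest located minimum at ωB97M-V/def2-TZVP//B3LYP-D3(BJ)/def2-SVP in the gas phase that comes to 9.0 kcal/mol. Enthalpy comes next, with a barrier in enthalpy above the reactant at its lowest located minimum at ωB97M-V/def2-TZVP//B3LYP-D3(BJ)/def2-SVP in the gas phase that comes to 8.5 kcal/mol.

The free energy of activation is the difference in Gibbs energy between the saddle point and the reactant: the enthalpy of activation minus the temperature times the entropy of activation. The harmonic treatment gives a barrier in free energy (harmonic, 1 atm) above the reactant at its lowest located minimum at ωB97M-V/def2-TZVP//B3LYP-D3(BJ)/def2-SVP in the gas phase that comes to 9.2 kcal/mol. Grimme's treatment of the low modes gives a barrier in free energy (low modes after Grimme, 1 atm) above the reactant at its lowest located minimum at ωB97M-V/def2-TZVP//B3LYP-D3(BJ)/def2-SVP in the gas phase that comes to 9.5 kcal/mol.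

The standard state is one further choice. With the other standard state, the harmonic treatment arrives at a barrier in free energy (harmonic, 1 M) above the reactant at its lowest located minimum at ωB97M-V/def2-TZVP//B3LYP-D3(BJ)/def2-SVP in the gas phase that comes to 9.2 kcal/mol. The treatment after Grimme arrives at a barrier in free energy (low modes after Grimme, 1 M) above the reactant at its lowest located minimum at ωB97M-V/def2-TZVP//B3LYP-D3(BJ)/def2-SVP in the gas phase that comes to 9.5 kcal/mol.

Now keep the structures in place and vary the level of theory alone. With the saddle point and the minima on both sides kept as optimised at B3LYP-D3(BJ)/def2-SVP, the barrier in electronic energy above the reactant at its lowest located minimum in the gas phase comes to 12.9 kcal/mol at B3LYP-D3(BJ)/def2-SVP, 11.8 kcal/mol at B3LYP-D3(BJ)/6-31G(d), 12.3 kcal/mol at ωB97X-D/def2-SVP, 11.8 kcal/mol at ωB97X-D/def2-TZVP and 9.8 kcal/mol at ωB97M-V/def2-TZVP. Each shift is counted from the level of the geometry, so let us take them in turn. Going from B3LYP-D3(BJ)/def2-SVP to B3LYP-D3(BJ)/6-31G(d)//B3LYP-D3(BJ)/def2-SVP, in electronic energy in the gas phase, lowers the barrier, counted from the reactant at its lowest located minimum, by 1.1 kcal/mol. Next, going from B3LYP-D3(BJ)/def2-SVP to ωB97X-D/def2-SVP//B3LYP-D3(BJ)/def2-SVP, in electronic energy in the gas phase, moves the barrier, counted from the reactant at its lowest located minimum, by 0.6 kcal/mol, which counts as about the same. Then, going from B3LYP-D3(BJ)/def2-SVP to ωB97X-D/def2-TZVP//B3LYP-D3(BJ)/def2-SVP, in electronic energy in the gas phase, lowers the barrier, counted from the reactant at its lowest located minimum, by 1.1 kcal/mol.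

Finally, where does the step lead? The step has a reaction energy in electronic energy between the minima at the two ends of the path at B3LYP-D3(BJ)/def2-SVP in the gas phase that comes to -44.4 kcal/mol. It also has a reaction energy in electronic energy between the minima at the two ends of the path at ωB97M-V/def2-TZVP//B3LYP-D3(BJ)/def2-SVP in the gas phase that comes to -53.3 kcal/mol.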